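Look at what sits on the reacting atoms in `CC(=O)/[CH:4]=[CH:5]/[CH:8]=[CH2:6].Fc1cccc([CH:1]=[O:7])c1>>CC(=O)[C@@H:4]1[CH:5]=[CH:8][CH2:6][O:7][C@H:1]1c1cccc(F)c1`. C4, at one end of the diene chain, carries the acetyl group, and C6, at the other end, is a methylene end. C1 is the aldehyde carbon and bears the fluorinated aryl ring, and O7 is its carbonyl oxygen.

Which bonds must change? C4-C1 and C6-O7 form, and a six-membered ring with one oxygen closes. C1-O7 drops to a single bond. C4-C5 and C8-C6 each drop to a single bond, while C5-C8 rises to a double bond. The step drawn here, read from left to right, is a hetero-Diels-Alder reaction of a diene with a heterodienophile.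

What would you forecast from the structures alone? The forecaster reasoned that the acetyl group should pull electron density out of the diene. It reasoned that the aldehyde should be an acceptor too. The forecaster expected a further cost from broken conjugation at C4. The forecaster concluded that the uncatalysed barrier should exceed that of a simple all-carbon pairing. It reasoned that trading two pi bonds for two sigma bonds should release energy. The forecaster argued that the stronger carbon-oxygen pi bond should shrink that gain. Lost conjugation in the product should shrink it further.

So how high is the barrier? The setting, unless another is named: electronic energy, ωB97M-V/def2-TZVP//B3LYP-D3(BJ)/def2-SVP, the gas phase, with a barrier measured from the separated molecules. On those terms the calculation gives a barrier of 24.1 kcal/mol above the separated molecules, in electronic energy at ωB97M-V/def2-TZVP//B3LYP-D3(BJ)/def2-SVP in the gas phase. The blind forecast of 33.0 kcal/mol for the barrier in electronic energy above the separated molecules at ωB97M-V/def2-TZVP//B3LYP-D3(BJ)/def2-SVP in the gas phase proved 8.9 kcal/mol too high.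

Now change the kind of energy. Zero-point energy is the vibrational energy that a molecule keeps even at absolute zero. With that term included, you have a barrier of 25.9 kcal/mol above the separated molecules, in electronic energy with zero-point energy at ωB97M-V/def2-TZVP//B3LYP-D3(BJ)/def2-SVP in the gas phase. Enthalpy comes next, with a barrier of 25.1 kcal/mol above the separated molecules, in enthalpy at ωB97M-V/def2-TZVP//B3LYP-D3(BJ)/def2-SVP in the gas phase. Free energy brings a barrier of 39.9 kcal/mol above the separated molecules, in free energy (harmonic, 1 atm) at ωB97M-V/def2-TZVP//B3LYP-D3(BJ)/def2-SVP in the gas phase. Change the treatment of the low modes and you get a barrier of 40.7 kcal/mol above the separated molecules, in free energy (low modes after Grimme, 1 atm) at ωB97M-V/def2-TZVP//B3LYP-D3(BJ)/def2-SVP in the gas phase. Go back to the harmonic treatment, change the standard state, and you have a barrier of 38.0 kcal/mol above the separated molecules, in free energy (harmonic, 1 M) at ωB97M-V/def2-TZVP//B3LYP-D3(BJ)/def2-SVP in the gas phase. Make both changes and you arrive at a barrier of 38.8 kcal/mol above the separated molecules, in free energy (low modes after Grimme, 1 M) at ωB97M-V/def2-TZVP//B3LYP-D3(BJ)/def2-SVP in the gas phase.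

What about the level of theory? Level after level on the same structures (the saddle point and the minima on both sides, from B3LYP-D3(BJ)/def2-SVP), the barrier in electronic energy above the separated molecules in the gas phase reads 18.4 kcal/mol at B3LYP-D3(BJ)/def2-SVP, 22.3 kcal/mol at B3LYP-D3(BJ)/def2-TZVP, 23.2 kcal/mol at M06-2X/def2-TZVP and 24.1 kcal/mol at ωB97M-V/def2-TZVP. Put against the level of the geometries, the picture is this: with B3LYP-D3(BJ)/def2-SVP as the reference, B3LYP-D3(BJ)/def2-TZVP//B3LYP-D3(BJ)/def2-SVP gives a barrier, counted from the separated molecules, that is 3.9 kcal/mol higher, in electronic energy in the gas phase. Likewise, with B3LYP-D3(BJ)/def2-SVP as the reference, M06-2X/def2-TZVP//B3LYP-D3(BJ)/def2-SVP gives a barrier, counted from the separated molecules, that is 4.8 kcal/mol higher, in electronic energy in the gas phase.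

And a solvent? Take acetonitrile to begin with: at B3LYP-D3(BJ)/def2-SVP, in electronic energy, a conductor-like polarizable continuum model of acetonitrile in place of the gas phase raises the barrier, counted from the separated molecules, by 2.5 kcal/mol. A second model of that solvent gives its own figure: at B3LYP-D3(BJ)/def2-SVP, in electronic energy, the SMD (solvation model based on density) continuum model of acetonitrile in place of the gas phase raises the barrier, counted from the separated molecules, by 2.3 kcal/mol. Toluene comes next: at B3LYP-D3(BJ)/def2-SVP, in electronic energy, a conductor-like polarizable continuum model of toluene in place of the gas phase raises the barrier, counted from the separated molecules, by 1.3 kcal/mol. Its second model completes the set: at B3LYP-D3(BJ)/def2-SVP, in electronic energy, the SMD (solvation model based on density) continuum model of toluene in place of the gas phase raises the barrier, counted from the separated molecules, by 1.9 kcal/mol.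

Where does the step lead? The step has a reaction energy that comes to -12.1 kcal/mol between the minima at the two ends of the path, in electronic energy at B3LYP-D3(BJ)/def2-SVP in the gas phase. The path shows a reaction energy that comes to -17.5 kcal/mol between the minima at the two ends of the path, in electronic energy at ωB97M-V/def2-TZVP//B3LYP-D3(BJ)/def2-SVP in the gas phase. The two sides show a reaction energy that comes to -21.9 kcal/mol between the separate, relaxed molecules of the two sides, in electronic energy at ωB97M-V/def2-TZVP//B3LYP-D3(BJ)/def2-SVP in the gas phase. The blind forecast of -16.0 kcal/mol for the reaction energy in electronic energy between the separate, relaxed molecules of the two sides at ωB97M-V/def2-TZVP//B3LYP-D3(BJ)/def2-SVP in the gas phase proved 5.9 kcal/mol too high.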